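`COC[C:7]1=[CH:3][CH:9]=[CH:1][C@H:5]1[SiH:6](C)C`

Take nothing here on trust, and begin with what is drawn. C5 carries a hydrogen and the dimethylsilyl group. Its ring neighbour C7 carries the methoxymethyl group and stands in a double bond to C3. The other ring neighbour of C5 is C1, in a double bond to C9. The reaction as drawn is `COC[C:7]1=[CH:3][CH:9]=[CH:1][C@H:5]1[SiH:6](C)C>>COC[C@:7]1([SiH:6](C)C)[CH:3]=[CH:9][CH:1]=[CH:5]1`. Both sides hold a five-membered carbon ring. Si6 must leave C5 and arrive at C7: Si6-C7 forms and Si6-C5 breaks. In the ring, C5-C1 rises to a double bond and C3-C9 rises to a double bond, while C7-C3 drops to a single bond and C9-C1 drops to a single bond. In the drawn product C7 carries both the silyl group and the methoxymethyl group.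

The step drawn here, read from left to right, is a [1,5]-sigmatropic shift of a silyl group around a cyclopentadiene ring.

What would one expect from the structures alone? The forecaster reasoned that the long soft bond of silicon to carbon would make the shift easy. It argued that building a quaternary centre at C7 would cost a penalty, and it reasoned that the product would lie somewhat above the reactant. It expected the barrier to combine the easy slide with that penalty. That penalty should shift the transition state toward the product side, so that it would be late. The forecaster concluded that Si6-C5 would change before Si6-C7. The forecaster pictured one event with a single saddle point, and it expected no intermediate on the path.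

Now to the path, walked from the reactant end. Barriers are counted from the minimum at the reactant end of the path; unless something else is named they are given in electronic energy, in the gas phase, at B3LYP-D3(BJ)/def2-SVP. By bond order is meant the Wiberg bond order in the IAO basis.

Start with Si6: how tightly does it hold C5 here, and how near is C7? 24% into the stretch of the path in which the bonds change, the electronic energy at B3LYP-D3(BJ)/def2-SVP in the gas phase stands at 11.3 kcal/mol above the minimum at the reactant end of the path; Si6-C7 is 2.47 Å long (bond order 0.13), Si6-C5 is 2.02 Å long (0.65).

Where, then, does the transition state lie? The transition state comes at 48% of the stretch of the path in which the bonds change. The blind forecast that the transition state would be late does not hold: judged by how far the bond changes have come, the transition state is central.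

How high is the climb to it? The calculation gives a barrier of 14.9 kcal/mol in electronic energy above the minimum at the reactant end of the path at B3LYP-D3(BJ)/def2-SVP in the gas phase. Beside that figure stands a barrier of 12.8 kcal/mol in electronic energy above the minimum at the reactant end of the path at ωB97M-V/def2-TZVP//B3LYP-D3(BJ)/def2-SVP in the gas phase. For the height itself, the blind forecast of 16.0 kcal/mol for the barrier in electronic energy above the minimum at the reactant end of the path at B3LYP-D3(BJ)/def2-SVP in the gas phase came out 1.1 kcal/mol too high, which counts as a hit.

Which of the two silicon bonds moves in front, if either? At the transition state, Si6-C5 and Si6-C7 are about equally far along. Si6-C5 is half changed at 51% of the stretch of the path in which the bonds change, and Si6-C7 is half changed at 52% of that stretch. On their sequence, the blind forecast that Si6-C5 would change before Si6-C7 along the path stays open: the calculation does not settle it.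

And the outline of the path? The forecast that the path would run in one stage holds: the path has a single stage.

What is left of Si6-C5, and how firm is Si6-C7, at the close of the stretch? 99% into the stretch of the path in which the bonds change, the electronic energy at B3LYP-D3(BJ)/def2-SVP in the gas phase stands at 5.1 kcal/mol above the minimum at the reactant end of the path; Si6-C7 is 1.98 Å long (bond order 0.69), Si6-C5 is 2.60 Å long (0.08). The point at 99% of that stretch is not the path's end: its energy stands 2.0 kcal/mol above the minimum at the product end of the path. The step has a reaction energy in electronic energy between the minima at the two ends of the path at B3LYP-D3(BJ)/def2-SVP in the gas phase that comes to 3.1 kcal/mol.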